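`O=[c:1]1[o:9][c:7](-c2ccccn2)[n:8][s:3]1`

Bonds to account for: C7-O9 and S3-C1 both have to break, and the reaction as drawn is `O=[c:1]1[o:9][c:7](-c2ccccn2)[n:8][s:3]1>>O=[C:1]=[O:9].c1ccc([C:7]#[N+:8][S-:3])nc1`. Nothing on the list forms between atoms that were apart, so this is a ring coming open and falling into two molecules, one reactant and two products.

Reading the reactant: it is a five-membered ring with an exocyclic carbonyl oxygen and a pyridine ring as its only substituents. Going round from C1, this carbon carries the exocyclic oxygen and is bonded to S3 and O9. O9 is bonded to C7, which carries the pyridine ring through the carbon next to the pyridine nitrogen. C7 shares the ring's other double bond with N8, and N8 is bonded to S3. Every atom is drawn neutral here.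

Now cut the two bonds in the drawing. One fragment holds C1, O9 and the exocyclic oxygen, and C1-O9 rises to a double bond, which gives carbon dioxide, `O=C=O`. The other fragment keeps C7, N8 and S3 with the pyridine ring, `[S-:3][N+:8]#[C:7]c1ccccn1`. In that product C7-N8 is drawn as a triple bond, N8 bears a formal positive charge and S3 a formal negative charge. S3 is left with a single neighbour, N8. The nitrogen-sulfur bond and the link from C7 to the pyridine ring are the same on both sides of the arrow. Both cuts belong to one step, with one saddle point between the ring and the two products.

The open question is how high that saddle point stands.

Energies are electronic, at B3LYP-D3(BJ)/def2-SVP; the barrier is counted from the minimum at the reactant end of the path; each number in a solvent rests on single points at the gas-phase geometries and is set against the gas phase; 0.5 kcal/mol or less counts as about the same.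

The calculation assigns this fragmentation a barrier of 33.0 kcal/mol in the gas phase.

Acetonitrile raises the barrier by 0.9 kcal/mol in the conductor-like model and raises it by 0.6 kcal/mol in SMD.

Toluene raises the barrier by 0.6 kcal/mol in the conductor-like model and leaves it unchanged to the tenth of a kcal/mol in SMD: the second counts as about the same as in the gas phase.

Acetonitrile and toluene leave the barrier about where the other does, 0.3 kcal/mol apart, both in the conductor-like model.

By charge is meant the IAO charge.

The labelled atoms are C1, S3, C7, N8 and O9, the ring atoms as drawn, and the bonds that change at them are C7-O9 and S3-C1, which break, and C7-N8 and C1-O9, which gain bond order.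

Signs aside, the labelled atoms bear 0.16 e less charge at the transition state than at the reactant end of the path.

In every 100 steps computed alike whose labelled atoms bear over 0.10 e less charge, signs aside, at the transition state, acetonitrile in the conductor-like model lowers the barrier in 30, raises it in 35 and leaves it about the same in 35: this step belongs to the 35 with the higher barrier; in SMD acetonitrile raises this step's barrier. B3LYP-D3(BJ)/def2-SVP puts this step's gas-phase barrier too low: on the same geometries ωB97M-V/def2-TZVP gives 40.8 kcal/mol.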